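`[CoH:3]<-1(<-[C-]#[O+])(<-[CH2:2]=[CH:4]1CNC(N/N=C1/c2c(NC1=O)cccc2)=S)(<-[C-]#[O+])<-[P:5](c1ccccc1)(c1ccccc1)c1ccccc1`

At the whiteboard we begin with what sits on the metal: the hydride H3 and the side-on alkene C4-C2, with C4 carrying the chain that ends in the thiosemicarbazone of isatin, all drawn here as a cobalt hydride alkene complex: `[CoH:3]<-1(<-[C-]#[O+])(<-[CH2:2]=[CH:4]1CNC(N/N=C1/c2c(NC1=O)cccc2)=S)(<-[C-]#[O+])<-[P:5](c1ccccc1)(c1ccccc1)c1ccccc1>>[Co:3](<-[P:5](c1ccccc1)(c1ccccc1)c1ccccc1)(<-[C-]#[O+])(<-[C-]#[O+])[C@@H:4]([CH3:2])CNC(N/N=C1\C(Nc2ccccc21)=O)=S`. In the starting complex Co3 holds triphenylphosphine and two carbon monoxide ligands. As drawn, the step is an insertion of an alkene into a cobalt-hydrogen bond that gives the branched alkyl. C2-H3 forms, and Co3-H3 and Co3-C2 pass into an agostic contact. Behind the geometries and energies stands a neural network potential, OrbMol v2; OrbMol v2 aims to copy ωB97M-V/def2-TZVPD, and a small network taught at this level on similar steps corrected energies and geometries alike. All three points were calculated with paired spins, as a singlet. On Co3, P5 starts beside H3, and at the end it still stands beside H3. The alkene starts turned across the bond from Co3 to H3 and has not fully lined up at the transition state.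

The forecaster had the drawing, the kind of step, the method and a note on the starting form, and no number. The forecaster reasoned that H3 had to travel from Co3 to the terminal carbon C2 while Co3 kept C4 as a secondary alkyl, and it judged the intrinsic cost of that migration modest, since the spherical orbital of hydrogen can bond in several directions at once. It expected an added cost, however, from turning the alkene into line with the metal-hydrogen bond, a rotation that gave up part of the electron donation from metal to alkene, for which the carbon monoxide ligands already competed. It also expected some crowding from the triphenylphosphine beside H3 as C4, with its substituted chain, moved toward the metal, while it judged that donation from the phosphine kept the metal electron-rich and the hydride mobile. On the energy of the step, it weighed the lost side-on hold and a crowded alkyl with an empty site against a new carbon-hydrogen bond, a new metal-carbon bond and a possible agostic contact, and it settled on a balance slightly uphill. For the saddle point it pictured a tight arrangement with H3 bridging, somewhat product-like in the hydrogen position, and it reasoned that the metal-hydrogen bond stayed largely intact while C2-H3 remained long.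

How high is the climb from this start? The measure is gas-phase electronic energy, from the starting minimum. We write up a barrier of 7.2 kcal/mol. The barrier belongs to a single initial conformer. On the barrier the forecaster gave 11.0 kcal/mol, which is 3.8 kcal/mol too high. Next on the board goes a barrier that comes to 10.5 kcal/mol for the way back. And where does the step finish? The step ends 3.3 kcal/mol below its start. The forecast of 2.0 kcal/mol for the end minus the start came out 5.3 kcal/mol too high.

How far has the hydrogen travelled at the saddle point? At the top of the barrier C2-H3 is 1.63 Å, in the final form 1.16 Å. The forecast of 1.70 Å for C2-H3 at the saddle point ended up 0.07 Å too long. Does the metal still hold H3 there? Co3-H3 reads 1.48 Å at the top of the barrier, against 1.47 Å in the starting form and 1.74 Å in the final form. On Co3-H3 at the saddle point the forecaster named 1.55 Å, which is 0.07 Å too long. Now we turn to the carbons. Co3-C2 goes from 2.06 Å through 2.09 Å at the top of the barrier to 2.20 Å. Co3-C4 runs from 2.06 Å at the top of the barrier to 1.96 Å in the final form. C4-C2 passes from 1.39 Å in the starting form to 1.41 Å at the top of the barrier and to 1.49 Å in the final form. The phosphine gets its own line on the board: at the top of the barrier Co3-P5 reads 2.22 Å; it is 2.17 Å in the starting form and 2.23 Å in the final form. We finish the sketch of the saddle point with its angles: the angle C4-Co3-H3 is 86° at the top of the barrier, and at the top of the barrier the angle Co3-H3-C2 comes to 84°. The drawing omits it, but at the end H3 and C2 are still held by Co3, an agostic contact. A last note goes in the corner of the board: zero-point energy is left out of the electronic energies, and a hydrogen moves in this step. One arrangement of the ligands was computed. No other reactive group of the molecule was tried.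

Which carbon ends on cobalt was set by the drawing and not found by the calculation.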